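Start with the groups. `COC(=O)[C:8]#[N+:9][S-:2]` has the ester group on C8, C8 triple-bonded to N9, and S2 on N9 with the formal negative charge. `FC(F)(F)[C:6]#[CH:4]` has the trifluoromethyl group on C6, C6 triple-bonded to C4, and a hydrogen on C4. The whole step as drawn: `COC(=O)[C:8]#[N+:9][S-:2].FC(F)(F)[C:6]#[CH:4]>>COC(=O)[c:8]1[n:9][s:2][cH:4][c:6]1C(F)(F)F`. The new bonds are C8-C6 and S2-C4. The product is a five-membered ring with sulfur and nitrogen side by side.

The step drawn here, read from left to right, is a 1,3-dipolar cycloaddition of a nitrile sulfide to an alkyne.

From the structures one would expect a soft dipole that adds readily to an activated alkyne. The forecaster reasoned that the ester group pulls electron density out of the dipole. It expected the trifluoromethyl group to polarise the alkyne. It reasoned that both partners are electron-poor, so the orbital match should be imperfect. The softness of the dipole and an early, asynchronous transition state should keep the cost in check. On the reaction energy the forecaster reasoned that two pi bonds are traded for two sigma bonds. It expected the new ring to bring extra stabilisation. The weak nitrogen-sulfur link of the dipole should add to the release.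

Now the climb itself. Energies are given in electronic energy at ωB97M-V/def2-TZVP//B3LYP-D3(BJ)/def2-SVP in the gas phase, unless something else is named, and a barrier is counted from the separated molecules. The calculation gives a barrier of 6.1 kcal/mol in electronic energy above the separated molecules at ωB97M-V/def2-TZVP//B3LYP-D3(BJ)/def2-SVP in the gas phase. The blind forecast of 11.0 kcal/mol for the barrier in electronic energy above the separated molecules at ωB97M-V/def2-TZVP//B3LYP-D3(BJ)/def2-SVP in the gas phase lies 4.9 kcal/mol over the calculated value.

That is the bare electronic number, and the kinds of energy come next. Zero-point energy is the vibrational energy a molecule keeps even in its lowest vibrational state. With that term included, the saddle point stands at a barrier of 6.6 kcal/mol in electronic energy with zero-point energy above the separated molecules at ωB97M-V/def2-TZVP//B3LYP-D3(BJ)/def2-SVP in the gas phase. Enthalpy comes next, with a barrier of 6.4 kcal/mol in enthalpy above the separated molecules at ωB97M-V/def2-TZVP//B3LYP-D3(BJ)/def2-SVP in the gas phase. The step to free energy brings a barrier of 18.7 kcal/mol in free energy (harmonic, 1 atm) above the separated molecules at ωB97M-V/def2-TZVP//B3LYP-D3(BJ)/def2-SVP in the gas phase. The low modes get their own treatment in a barrier of 19.5 kcal/mol in free energy (low modes after Grimme, 1 atm) above the separated molecules at ωB97M-V/def2-TZVP//B3LYP-D3(BJ)/def2-SVP in the gas phase. The standard state is the remaining choice: the harmonic route has a barrier of 16.8 kcal/mol in free energy (harmonic, 1 M) above the separated molecules at ωB97M-V/def2-TZVP//B3LYP-D3(BJ)/def2-SVP in the gas phase, and the low-mode route has a barrier of 17.6 kcal/mol in free energy (low modes after Grimme, 1 M) above the separated molecules at ωB97M-V/def2-TZVP//B3LYP-D3(BJ)/def2-SVP in the gas phase.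

Keep the geometries and swap the method. The barrier in electronic energy above the separated molecules in the gas phase, always with the saddle point and the minima on both sides as optimised at B3LYP-D3(BJ)/def2-SVP, comes to 2.5 kcal/mol at B3LYP-D3(BJ)/def2-SVP, 6.1 kcal/mol at B3LYP-D3(BJ)/def2-TZVP, 5.2 kcal/mol at M06-2X/6-31G(d) and 6.1 kcal/mol at ωB97M-V/def2-TZVP. Taking the shifts one by one, in electronic energy in the gas phase, the change from B3LYP-D3(BJ)/def2-SVP to B3LYP-D3(BJ)/def2-TZVP//B3LYP-D3(BJ)/def2-SVP raises the barrier, counted from the separated molecules, by 3.6 kcal/mol. Then, in electronic energy in the gas phase, the change from B3LYP-D3(BJ)/def2-SVP to M06-2X/6-31G(d)//B3LYP-D3(BJ)/def2-SVP raises the barrier, counted from the separated molecules, by 2.6 kcal/mol.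

Solvent comes last, in four settings. Going from the gas phase to a conductor-like polarizable continuum model of acetonitrile at B3LYP-D3(BJ)/def2-SVP, in electronic energy, raises the barrier, counted from the separated molecules, by 1.7 kcal/mol. Next, going from the gas phase to the SMD (solvation model based on density) continuum model of acetonitrile at B3LYP-D3(BJ)/def2-SVP, in electronic energy, raises the barrier, counted from the separated molecules, by 1.8 kcal/mol. Then, going from the gas phase to a conductor-like polarizable continuum model of toluene at B3LYP-D3(BJ)/def2-SVP, in electronic energy, moves the barrier, counted from the separated molecules, by 0.9 kcal/mol, which counts as about the same. And finally, going from the gas phase to the SMD (solvation model based on density) continuum model of toluene at B3LYP-D3(BJ)/def2-SVP, in electronic energy, raises the barrier, counted from the separated molecules, by 1.4 kcal/mol.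

Where does the step lead? The path ends on a -90.6 kcal/mol reaction energy in electronic energy between the minima at the two ends of the path at ωB97M-V/def2-TZVP//B3LYP-D3(BJ)/def2-SVP in the gas phase. The geometry's own method has a -80.2 kcal/mol reaction energy in electronic energy between the minima at the two ends of the path at B3LYP-D3(BJ)/def2-SVP in the gas phase. The two sides show a -97.3 kcal/mol reaction energy in electronic energy between the separate, relaxed molecules of the two sides at ωB97M-V/def2-TZVP//B3LYP-D3(BJ)/def2-SVP in the gas phase. The blind forecast of -78.0 kcal/mol for the reaction energy in electronic energy between the separate, relaxed molecules of the two sides at ωB97M-V/def2-TZVP//B3LYP-D3(BJ)/def2-SVP in the gas phase lies 19.3 kcal/mol over the calculated value.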